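Across `COC(=O)C[N+:4](=[CH2:7])[O-:2].N#CC[CH:6]=[CH2:3]>>COC(=O)C[N:4]1[CH2:7][C@@H:6](CC#N)[CH2:3][O:2]1`, two bonds have to be made, C7-C6 and O2-C3, and no bond breaks outright. C7-N4 drops to a single bond, and C6-C3 drops to a single bond.

Which atoms carry these changes? On one side stands the nitrone `[CH2:7]=[N+:4]([O-:2])CC(=O)OC`. Its three-atom unit runs C7, N4, O2: C7 is a methylene end doubly bonded to N4, N4 bears the formal positive charge, and O2 bears the formal negative charge. N4 also carries a methylene that links it to the ester group. On the other side stands `[CH2:3]=[CH:6]CC#N`. C3 is the terminal methylene of its double bond, C6 is the other carbon of that bond, and C6 carries a methylene that leads to the cyano group.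

Which end joins which? As drawn, C7 bonds to C6 and O2 bonds to C3. So the oxygen ends up on the unsubstituted carbon C3, and the carbon that bears the side chain ends up bonded to C7.

What does the product look like? In `COC(=O)C[N:4]1[CH2:7][C@@H:6](CC#N)[CH2:3][O:2]1` a saturated ring of five atoms runs N4, C7, C6, C3, O2, with O2 bonded back to N4. The formal charges on N4 and O2 are gone from the drawing. C6 is now a stereocentre, drawn with one configuration, and it keeps the methylene that leads to the cyano group. N4 keeps the methylene that leads to the ester group.

What lies between the two sides? C7-C6 and O2-C3 form in the same step. At the saddle point the reacting atoms form a ring of five atoms, and its shape is exo.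

How high is that saddle point, and how far does its height differ from one calculation to the next?

Each number in a solvent rests on single points at the gas-phase geometries, in electronic energy at B3LYP-D3(BJ)/def2-SVP, and is set against the gas phase; the barrier is counted from the complex of the two partners; up to 0.5 kcal/mol counts as about the same.

The calculation finds a barrier of 17.9 kcal/mol in the gas phase.

For acetonitrile, the conductor-like model lowers the barrier by 1.4 kcal/mol; SMD lowers it by 1.9 kcal/mol.

For toluene, the conductor-like model lowers the barrier by 0.8 kcal/mol; SMD lowers it by 1.0 kcal/mol.

Acetonitrile leaves the barrier 0.6 kcal/mol below where toluene leaves it, both in the conductor-like model.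

Charges are IAO charges.

The labelled atoms are, as drawn, C7, N4 and O2 of the nitrone and C6 and C3 of the other reactant; at them C7-C6 and O2-C3 form, C7-N4 drops to a single bond, and C6-C3 drops to a single bond.

At the transition state the labelled atoms bear 0.28 e less charge, signs aside, than at the reactant end of the path.

Of every 100 steps computed alike whose labelled atoms bear over 0.10 e less charge, signs aside, at the transition state, acetonitrile in the conductor-like model lowers the barrier in 31, leaves it about the same in 37 and raises it in 32: this step is one of the 31 with the lower barrier; in SMD acetonitrile lowers this step's barrier.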